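Three drawn bond changes have to be accounted for, and they all stand in this reaction: `N#CC[C:4]#[CH:3].C1CO[BH:9]O1>>N#CC/[CH:4]=[CH:3]/[B:9]1OCCO1`. C3-B9 forms, C4-H9 forms and B9-H9 breaks. C3-C4 is drawn triple on the left and double on the right.

Read the two reagents as a chemist reads bottle labels. The first, `[CH:3]#[C:4]CC#N`, has a terminal carbon, C3, which carries its own hydrogen, and an inner carbon, C4, which is attached to a methylene group bearing the cyano group. The second, `B1OCCO1`, is a five-membered ring of two carbons, two oxygens and one boron, and the boron carries a hydrogen. In the product, `N#CC/[CH:4]=[CH:3]/[B:9]1OCCO1`, boron sits on C3 and the borrowed hydrogen sits on C4.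

The step drawn here, read from left to right, is a hydroboration of an alkyne by a free monomeric borane, boron and hydrogen adding to one side over four centres.

A synthetic chemist wants one figure for the climb to that saddle point, but what does the figure stand on? Where does the count start? How far does the figure move when the structures stay and the method is swapped?

Any figure needs its terms. Here we use the setting, unless another is named: electronic energy, ωB97M-V/def2-TZVP//B3LYP-D3(BJ)/def2-SVP, the gas phase, with a barrier measured from the separated molecules.

The plainest start is the two reagents, each on its own. For this saddle point the calculation gives a barrier that comes to 35.1 kcal/mol in electronic energy above the separated molecules at ωB97M-V/def2-TZVP//B3LYP-D3(BJ)/def2-SVP in the gas phase.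

With the two reagents already paired up, the computed climb from that minimum is a barrier that comes to 38.6 kcal/mol in electronic energy above the complex of the two partners at ωB97M-V/def2-TZVP//B3LYP-D3(BJ)/def2-SVP in the gas phase.

How far apart do the two starts lie at the level used for the structures? In the calculation, counted from the complex of the two partners the barrier in electronic energy at B3LYP-D3(BJ)/def2-SVP in the gas phase is 5.2 kcal/mol higher than counted from the separated molecules. One caution: in a basis of this size each partner borrows the other's basis functions once the two are close, which lowers the complex and the transition state by a few kcal/mol against the separated molecules (basis-set superposition).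

Now keep every structure as it is and change only the method used for the energy. What does each method say about the same saddle point?

With the saddle point and the minima on both sides kept as optimised at B3LYP-D3(BJ)/def2-SVP, the barrier in electronic energy above the separated molecules in the gas phase comes to 33.0 kcal/mol at B3LYP-D3(BJ)/def2-SVP, 35.3 kcal/mol at B3LYP-D3(BJ)/6-31G(d), 37.8 kcal/mol at B3LYP-D3(BJ)/def2-TZVP, 35.4 kcal/mol at M06-2X/6-311+G(d,p) and 35.1 kcal/mol at ωB97M-V/def2-TZVP.

Each of these can be set against the level that produced the structures. Take the first swap: from B3LYP-D3(BJ)/def2-SVP to B3LYP-D3(BJ)/6-31G(d)//B3LYP-D3(BJ)/def2-SVP the barrier, counted from the separated molecules, rises by 2.3 kcal/mol; both barriers are in electronic energy in the gas phase. The next swap reads differently: from B3LYP-D3(BJ)/def2-SVP to B3LYP-D3(BJ)/def2-TZVP//B3LYP-D3(BJ)/def2-SVP the barrier, counted from the separated molecules, rises by 4.8 kcal/mol; both barriers are in electronic energy in the gas phase. With the remaining method in the comparison, from B3LYP-D3(BJ)/def2-SVP to M06-2X/6-311+G(d,p)//B3LYP-D3(BJ)/def2-SVP the barrier, counted from the separated molecules, rises by 2.4 kcal/mol; both barriers are in electronic energy in the gas phase.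

That leaves the far side of the pass, where the reagents have become the product drawn on the right. How much energy separates the two ends of the path?

The step has a reaction energy of -51.7 kcal/mol in electronic energy between the minima at the two ends of the path at B3LYP-D3(BJ)/def2-SVP in the gas phase.

It also has a reaction energy of -49.9 kcal/mol in electronic energy between the minima at the two ends of the path at ωB97M-V/def2-TZVP//B3LYP-D3(BJ)/def2-SVP in the gas phase.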